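The forecaster saw the two drawn structures, `C[NH:3][O:4][CH:1](C)O` and `C[N@@H+:3]([O-:4])[C@H:1](C)O`, the bonds that change, and the method. It saw no energy, no length and no charge from the calculation.

What do the drawings say by themselves? C1 bears a methyl group and a hydroxyl group and is bonded to O4. O4 is bonded to N3, and N3 bears a methyl group and a hydrogen. In the step C1-N3 forms and C1-O4 breaks. The bond between N3 and O4 is drawn on both sides. In the product N3 has a formal positive charge and O4 a formal negative one.

How did the reasoning run from there? The forecaster pictured C1 bridging N3 and O4 in a three-centre arrangement at the top of the path. It reasoned that a charge-separated product without any solvent would lie high in energy, and that the transition state should therefore be late. The forecaster thought that the lone pair of the hydroxyl oxygen would take up positive charge developing on the migrating carbon, and that this would ease the shift. It reasoned that the three-centre geometry and the separation of charge in vacuum would still cost energy, so the barrier should lie above that of typical rearrangements. The new bond was expected to be stretched but already beyond a mere contact. The old bond was expected to be much elongated, with the carbon roughly midway over the two heteroatoms.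

How long are the two bonds at the saddle point? The bond to oxygen starts with C1-O4 at 1.41 Å at the reactant end of the path. The optimised saddle point has C1-O4 at 1.99 Å at the transition state. For this distance, the forecast of 1.95 Å for C1-O4 is 0.04 Å shorter than the calculated value and counts as a hit.

The bond to nitrogen is the next question. The same structure shows C1-N3 at 2.01 Å, and the path ends with C1-N3 at 1.56 Å at the product end of the path. The blind forecast of 1.95 Å for C1-N3 at the transition state is 0.06 Å shorter than the calculated value and counts as a hit.

Is this structure a true saddle point, and what moves in it? The frequency analysis finds a single imaginary frequency of 728i cm-1. Within that mode, of the stretching of the two forming and breaking bonds in the imaginary mode, C1-O4 makes up 70%.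

How high is the climb? A convention comes with it: energies are given in electronic energy at B3LYP-D3(BJ)/def2-SVP in the gas phase, unless something else is named, and a barrier is counted from the minimum at the reactant end of the path. One further functional yields a barrier of 73.6 kcal/mol in electronic energy above the minimum at the reactant end of the path at M06-2X/def2-TZVP//B3LYP-D3(BJ)/def2-SVP in the gas phase. A second one yields a barrier of 70.9 kcal/mol in electronic energy above the minimum at the reactant end of the path at ωB97M-V/def2-TZVP//B3LYP-D3(BJ)/def2-SVP in the gas phase. The method of the geometries itself has a barrier of 70.2 kcal/mol in electronic energy above the minimum at the reactant end of the path at B3LYP-D3(BJ)/def2-SVP in the gas phase. As to the height, the blind forecast of 48.0 kcal/mol for the barrier in electronic energy above the minimum at the reactant end of the path at B3LYP-D3(BJ)/def2-SVP in the gas phase lies 22.2 kcal/mol under the calculated value.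

Where does the path end in energy? The calculation finds a 13.6 kcal/mol reaction energy in electronic energy between the minima at the two ends of the path at B3LYP-D3(BJ)/def2-SVP in the gas phase, and the path runs in one stage.

How far have the bonds come at the top? For what comes now, charges are IAO charges and bond orders are Wiberg bond orders in the IAO basis. The saddle point carries a C1-N3 bond order of 0.33 at the transition state and a C1-O4 bond order of 0.29. Counted as progress, C1-N3 has made 39% of its change in bond order, while C1-O4 has made 75% of its change in bond order. Over both bonds, the two forming and breaking bonds have made 57% of their change in bond order on average. On the place of the saddle point along the path: the blind forecast that the transition state would be late does not hold: this is a central transition state.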